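Student: My paper quotes one barrier for this fragmentation; how high is that barrier once other levels are asked about the same saddle point?

Tutor: Let us begin with the molecule itself, `N[C:5](N)([N:4]=O)[CH2:7][CH3:8]`. The carbon C5 carries four groups: two amino groups, the nitroso group through its nitrogen N4, and an ethyl group through the methylene carbon C7. The methyl carbon C8 sits at the end of that ethyl group, bonded to C7. On the product side we find `N[C:5](N)=[CH2:7]` and `O=[N:4][CH3:8]`. Reading one side against the other tells us what must happen. The bond C5-N4 breaks, and the nitroso group leaves C5. The bond C7-C8 breaks, and the methyl group leaves the chain. The bond C8-N4 forms, joining the methyl carbon to the nitroso nitrogen. The bond C5-C7 rises to a double bond, and both amino groups stay on C5 throughout. The four atoms N4, C5, C7 and C8 take part in all of this, and at the saddle point the reacting atoms form a ring of four atoms.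

Now to the energies, and here a convention is needed before any number appears. What follows is electronic energy at B3LYP-D3(BJ)/def2-SVP in the gas phase wherever nothing else is named, with each barrier counted from the minimum at the reactant end of the path. The saddle point and the minima on either side of it were optimised at that level, and every other level is a single point on those geometries.

What do these levels give for the climb out of the reactant minimum? Taking them one functional after another, on the geometries optimised at B3LYP-D3(BJ)/def2-SVP, the saddle point's and those of the minima on both sides, the barrier in electronic energy above the minimum at the reactant end of the path in the gas phase comes to 67.0 kcal/mol at B3LYP-D3(BJ)/def2-SVP, 67.5 kcal/mol at B3LYP/def2-SVP, 76.1 kcal/mol at M06-2X/def2-TZVP and 76.4 kcal/mol at ωB97M-V/def2-TZVP.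

What is the energy balance between the two ends of the path? At the level of the geometries the products' end shows a 17.6 kcal/mol reaction energy in electronic energy between the minima at the two ends of the path at B3LYP-D3(BJ)/def2-SVP in the gas phase. With the dispersion term left out we find a 16.4 kcal/mol reaction energy in electronic energy between the minima at the two ends of the path at B3LYP/def2-SVP//B3LYP-D3(BJ)/def2-SVP in the gas phase. Next in the series comes an 18.3 kcal/mol reaction energy in electronic energy between the minima at the two ends of the path at M06-2X/def2-TZVP//B3LYP-D3(BJ)/def2-SVP in the gas phase. The remaining level yields a 19.7 kcal/mol reaction energy in electronic energy between the minima at the two ends of the path at ωB97M-V/def2-TZVP//B3LYP-D3(BJ)/def2-SVP in the gas phase.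

How far does each barrier stand from the one at the geometry's own level? For the dispersion term, at B3LYP-D3(BJ)/def2-SVP, in electronic energy, the D3(BJ) dispersion term moves the barrier, counted from the minimum at the reactant end of the path, by 0.5 kcal/mol, which counts as about the same. For the next level in the series, in electronic energy in the gas phase, the change from B3LYP-D3(BJ)/def2-SVP to M06-2X/def2-TZVP//B3LYP-D3(BJ)/def2-SVP raises the barrier, counted from the minimum at the reactant end of the path, by 9.1 kcal/mol. For the remaining one, in electronic energy in the gas phase, the change from B3LYP-D3(BJ)/def2-SVP to ωB97M-V/def2-TZVP//B3LYP-D3(BJ)/def2-SVP raises the barrier, counted from the minimum at the reactant end of the path, by 9.4 kcal/mol.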